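`CC(C)(C)C1([S@@H+:7][SiH2-:3])CC1`

I start with the drawing. S7 carries a positive charge and holds three partners: H7, Si3 and a ring carbon. Si3 carries a negative charge and two hydrogens of its own. The ring carbon also bears a tert-butyl group. That ring has three carbons.

Here is the step: `CC(C)(C)C1([S@@H+:7][SiH2-:3])CC1>>CC(C)(C)C1([S:7][SiH3:3])CC1`. Read from left to right, Si3-H7 forms and S7-H7 breaks. The drawn product has no formal charges.

The step drawn here, read from left to right, is a shift of a hydrogen from sulfur to silicon in the Lewis adduct of a silylene with a single thiol molecule, the second half of the insertion into the S-H bond, computed in the gas phase.

I have four questions. How high is the saddle point? How does that number move as I change the kind of energy? From which minimum do I count? Where does the step end?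

I need a convention before any energy. Energies are given in electronic energy at ωB97M-V/def2-TZVP//B3LYP-D3(BJ)/def2-SVP in the gas phase and a barrier is counted from the reactant at its lowest located minimum, unless something else is named.

I begin with the bare electronic energy. The calculation gives a 21.8 kcal/mol barrier at ωB97M-V/def2-TZVP//B3LYP-D3(BJ)/def2-SVP in the gas phase, in electronic energy, above the reactant at its lowest located minimum. That is my reference.

Next comes the zero-point correction. With it I have a 19.4 kcal/mol barrier at ωB97M-V/def2-TZVP//B3LYP-D3(BJ)/def2-SVP in the gas phase, in electronic energy with zero-point energy, above the reactant at its lowest located minimum.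

Now enthalpy. Here I get a 19.3 kcal/mol barrier at ωB97M-V/def2-TZVP//B3LYP-D3(BJ)/def2-SVP in the gas phase, in enthalpy, above the reactant at its lowest located minimum. The barrier, counted from the reactant at its lowest located minimum, falls by 2.5 kcal/mol when enthalpy takes the place of electronic energy at B3LYP-D3(BJ)/def2-SVP in the gas phase.

The activation quantity I want next is the gap between the transition state and the reactant that enters the rate constant of a step, with the thermal and entropic terms counted in.

I take the harmonic treatment to begin with, which yields a 19.4 kcal/mol barrier at ωB97M-V/def2-TZVP//B3LYP-D3(BJ)/def2-SVP in the gas phase, in free energy (harmonic, 1 atm), above the reactant at its lowest located minimum. Now I turn to the low modes, and I write down a 19.4 kcal/mol barrier at ωB97M-V/def2-TZVP//B3LYP-D3(BJ)/def2-SVP in the gas phase, in free energy (low modes after Grimme, 1 atm), above the reactant at its lowest located minimum.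

The standard state remains. For the harmonic treatment I note a 19.4 kcal/mol barrier at ωB97M-V/def2-TZVP//B3LYP-D3(BJ)/def2-SVP in the gas phase, in free energy (harmonic, 1 M), above the reactant at its lowest located minimum. For the low modes I note a 19.4 kcal/mol barrier at ωB97M-V/def2-TZVP//B3LYP-D3(BJ)/def2-SVP in the gas phase, in free energy (low modes after Grimme, 1 M), above the reactant at its lowest located minimum.

That settles the kinds of energy. Now the zero. This is one molecule, so there are no separated partners to count from. So far I have counted from the reactant at its lowest located minimum. The path has a minimum of its own at the reactant end. Counted from there, the saddle point carries a 19.2 kcal/mol barrier at ωB97M-V/def2-TZVP//B3LYP-D3(BJ)/def2-SVP in the gas phase, in electronic energy, above the minimum at the reactant end of the path.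

Last question: where does the step lead?

The step has a reaction energy of -44.7 kcal/mol at B3LYP-D3(BJ)/def2-SVP in the gas phase, in electronic energy, between the minima at the two ends of the path.

The step has a reaction energy of -45.9 kcal/mol at ωB97M-V/def2-TZVP//B3LYP-D3(BJ)/def2-SVP in the gas phase, in electronic energy, between the minima at the two ends of the path.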